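`C[C:8]([CH:3]=O)=[CH2:4]`

A: On C8 of `C[C:8]([CH:3]=O)=[CH2:4]` sit a methyl group, the aldehyde carbon C3 and the methylene end C4, and C4 carries H4. The reaction as drawn is `C[C:8]([CH:3]=O)=[CH2:4]>>C[C:8]#[CH:4].O=[CH2:3]`.

B: Which bonds does that drawing change?

A: C3-H4 forms; C4-H4 and C8-C3 break. C8-C4 is drawn double in the reactant and triple in `[CH:4]#[C:8]C`. The other product, `[CH2:3]=O`, holds C3, its oxygen and H4. The reacting atoms form a ring of four atoms at the transition state.

B: What would one expect from those structures alone?

A: The forecaster reasoned that a four-center hydrogen transfer would be costly. H4 would have to travel from C4 to C3 with poor orbital alignment. C4 should have to rehybridize from trigonal to linear, and the C8-C3 sigma bond would be strong. The forecaster judged that the whole step would take up energy, so the transition state should lie late. It expected C4-H4 to change before C8-C3. It also expected a single continuous stage with no intermediate.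

B: Good. Now the calculation.

A: What follows is electronic energy at B3LYP-D3(BJ)/def2-SVP in the gas phase wherever nothing else is named, with each barrier counted from the minimum at the reactant end of the path. Throughout, the bond orders are of Wiberg's kind, in the IAO basis.

B: Where do H4, C3 and C8 stand at the opening point?

A: At 5% of the stretch of the path in which the bonds change the electronic energy at B3LYP-D3(BJ)/def2-SVP in the gas phase is 31.0 kcal/mol above the minimum at the reactant end of the path, with C3-H4 at 1.95 Å (bond order 0.03), C4-H4 at 1.10 Å (0.91), C8-C3 at 1.54 Å (0.93).

B: Where does the transition state lie?

A: The transition state lies at 51% of the stretch of the path in which the bonds change.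

B: And C3-H4, C4-H4 and C8-C3 at that saddle point?

A: At 51% of the stretch of the path in which the bonds change the electronic energy at B3LYP-D3(BJ)/def2-SVP in the gas phase is 98.0 kcal/mol above the minimum at the reactant end of the path, with C3-H4 at 1.26 Å (bond order 0.61), C4-H4 at 1.65 Å (0.22), C8-C3 at 1.73 Å (0.61).

B: How high is the climb?

A: The calculation finds a barrier in electronic energy above the minimum at the reactant end of the path at B3LYP-D3(BJ)/def2-SVP in the gas phase that comes to 98.0 kcal/mol. Beside it stands a barrier in electronic energy above the minimum at the reactant end of the path at ωB97M-V/def2-TZVP//B3LYP-D3(BJ)/def2-SVP in the gas phase that comes to 97.3 kcal/mol. For the height, the blind forecast of 86.0 kcal/mol for the barrier in electronic energy above the minimum at the reactant end of the path at B3LYP-D3(BJ)/def2-SVP in the gas phase came out 12.0 kcal/mol too low.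

B: And the position of that saddle point?

A: The blind forecast that the transition state would be late holds: judged by how far the bond changes have come, the transition state is late.

B: Which of the two breaking bonds has gone further there?

A: C4-H4 is further along than C8-C3 at the transition state.

B: Do C4-H4 and C8-C3 fall into a sequence along the path?

A: The blind forecast that C4-H4 would change before C8-C3 along the path has the numbers leaning in its favor: they put C4-H4 ahead, though not by enough on every measure for a firm call.

B: How many stages does the path have?

A: The forecast that the path would run in one stage holds: the path has a single stage.

B: Where do C3-H4, C4-H4 and C8-C3 stand at the closing point of the stretch?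

A: At 99% of the stretch of the path in which the bonds change the electronic energy at B3LYP-D3(BJ)/def2-SVP in the gas phase is 66.6 kcal/mol above the minimum at the reactant end of the path, with C3-H4 at 1.13 Å (bond order 0.89), C4-H4 at 2.23 Å (0.01), C8-C3 at 2.18 Å (0.14). The point at 99% of that stretch is not the path's end: its energy stands 18.5 kcal/mol above the minimum at the product end of the path. The step carries a reaction energy of 48.1 kcal/mol in electronic energy between the minima at the two ends of the path at B3LYP-D3(BJ)/def2-SVP in the gas phase.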